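`C[CH2:1][OH:5].COC(=O)OC[C:6](C)=[O:7]>>C[CH:1]=[O:5].COC(=O)OC[C@H:6](C)[OH:7]`

`C[CH2:1][OH:5].C[C:6](CC(F)F)=[O:7]>>C[CH:1]=[O:5].C[C@H:6](CC(F)F)[OH:7]`

The pair shown is made of two reactions of a single class: from left to right as drawn, an uncatalysed transfer of two hydrogens from an alcohol to a carbonyl group each time.

A single group is changed between the two reactions: the methoxycarbonyloxy member carries a methoxycarbonyloxy group where the difluoromethyl member carries a difluoromethyl group. On the left-hand side of each reaction stand ethanol and a methyl ketone. C1 is the ethanol carbon bearing O5, and C6 is the ketone carbon, double-bonded to O7. On the right-hand side stand acetaldehyde and a secondary alcohol. In both members the right-hand side has two bonds that the left-hand side lacks: H1-C6 forms at the ketone carbon, and H5-O7 forms at the ketone oxygen. Two bonds are gone: H1-C1 breaks at the ethanol carbon, and O5-H5 breaks at the ethanol oxygen. C1-O5 rises to a double bond, and C6-O7 drops to a single bond. The changed group stands on none of these atoms but on an atom next to one of them. In each member it is attached to the methylene carbon bonded to C6, on the left-hand and the right-hand side alike.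

Both reaction energies are defined alike: the difference between the separate, relaxed molecules of the two sides, with the left-hand side subtracted; which member has the lower, that is the more negative, reaction energy is said only for differences above 1.0 kcal/mol; only the kind of energy changes; level and medium stay B3LYP-D3(BJ)/def2-SVP and the gas phase; the structures of reactants and products were optimised once, at B3LYP-D3(BJ)/def2-SVP, and their harmonic frequencies come from that level too; zero-point correction means adding, for each molecule, the energy that its harmonic vibrations keep at absolute zero.

In electronic energy the methoxycarbonyloxy member shows a reaction energy of -1.1 kcal/mol, the difluoromethyl member one of 1.0 kcal/mol: a difference of 2.1 kcal/mol, and the methoxycarbonyloxy member lies lower.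

The methoxycarbonyloxy member has a reaction energy of -1.0 kcal/mol in the zero-point-corrected energy, the difluoromethyl member one of 0.8 kcal/mol; the two differ by 1.8 kcal/mol, with the methoxycarbonyloxy member the lower.

The difference, the difluoromethyl member's reaction energy less the methoxycarbonyloxy member's, is what a formal exchange would cost or give: the difluoromethyl member's reaction forwards together with the methoxycarbonyloxy member's backwards.

On going from electronic energy to the zero-point-corrected energy the reaction energy of the methoxycarbonyloxy member shifts by +0.1 kcal/mol, the one of the difluoromethyl member by -0.2 kcal/mol; the difference reads +2.1 kcal/mol in electronic energy and +1.8 kcal/mol in the zero-point-corrected energy and so changes by 0.3 kcal/mol.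

In this class, where 242 pairs of 215 reactions are counted, this change of the kind of energy shifts a reaction energy by 0.3 kcal/mol and the difference within a pair by 0.2 kcal/mol, median sizes; in eight pairs out of ten the difference changes by at most 0.4 kcal/mol; for the 153 pairs that can be ranked in electronic energy, the ranking in the zero-point-corrected energy is the same in 145, reversed in none and too close to call in 8; this pair was itself counted.

If a further pair from the class is to be judged, the difference in the zero-point-corrected energy can be put equal to the one in electronic energy, a rule that is off by 0.4 kcal/mol or less eight times out of ten; the lower member stays the lower in 145 of 153 pairs that can be ranked; single reaction energies are shifted more, but less than twice as much: 0.3 kcal/mol against 0.2 kcal/mol in the median; the accuracy of the harmonic treatment is not what these counts test.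

Carried over unchanged, this pair's difference would be off by 0.3 kcal/mol, within the 0.4 kcal/mol allowed; and the methoxycarbonyloxy member keeps the lower reaction energy from electronic energy to the zero-point-corrected energy.

How often such an estimate holds was counted on some computed cases of the class; for further cases it may hold less often.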